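`O=c1o[cH:3][c:7](-c2ccccc2)[cH:6][cH:9]1.[CH:8]#[CH:1]>>O=C1O[C@H:3]2[C:7](c3ccccc3)=[CH:6][C@@H:9]1[CH:8]=[CH:1]2`

`C[Si](C)(C)[c:7]1[cH:6][cH:9]c(=O)o[cH:3]1.[CH:8]#[CH:1]>>C[Si](C)(C)[C:7]1=[CH:6][C@@H:9]2C(=O)O[C@H:3]1[CH:1]=[CH:8]2`

The two reactions shown share their class: either one, taken from left to right as drawn, is a Diels-Alder reaction of a 2-pyrone with an alkyne.

Both reactions start from the same alkyne, with its two carbons C8 and C1, and both change the same bonds at the same carbons of the pyrone ring. The left-hand side of the phenyl member holds a pyrone with a phenyl group on C7, plus the alkyne. The left-hand side of the trimethylsilyl member holds a pyrone with a trimethylsilyl group on C7, attached through silicon, plus the alkyne. The right-hand side of each reaction is a single bridged lactone. C9-C8 and C3-C1 are the two new bonds, and through them a new carbon ring closes over C3, C7, C6, C9, C8 and C1. None of the links between atoms on the left-hand side is gone altogether; what goes is bond order. C8-C1, a triple bond on the left-hand side, is a double bond on the right-hand side. C7-C3 and C9-C6 each drop to a single bond, and C6-C7 rises to a double bond. The one group that is changed from member to member is the group on C7, phenyl in one and trimethylsilyl in the other, and it stays on C7 on both sides. C7 takes no bond to the alkyne carbons, but two of its ring bonds change order. It is bonded to C3, where a new bond forms, and it lies two bonds from C9, where the other one forms.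

Only the medium changes; the reaction energies stay electronic and at B3LYP-D3(BJ)/def2-SVP; for both members the reaction energy is taken between the separate, relaxed molecules of the two sides, right-hand side less left-hand side; the four numbers rest on the structures optimised in the gas phase; a difference of 1.0 kcal/mol or less is too close to call; above that, the lower reaction energy is the more negative or less positive one.

In the gas phase the phenyl member shows a reaction energy of -40.3 kcal/mol, the trimethylsilyl member one of -39.3 kcal/mol: too close to call, the difference being 1.0 kcal/mol.

For the reaction energy in a conductor-like polarizable continuum model of toluene the calculation returns -39.1 kcal/mol for the phenyl member and -38.0 kcal/mol for the trimethylsilyl member, so that the phenyl member lies 1.1 kcal/mol lower.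

Subtracting the phenyl member's reaction energy from the trimethylsilyl member's gives the energy of a formal exchange: the trimethylsilyl member's reaction forwards, the phenyl member's backwards.

The step from the gas phase to the conductor-like model of toluene changes the reaction energy of the phenyl member by +1.2 kcal/mol and that of the trimethylsilyl member by +1.3 kcal/mol; the difference reads +1.0 kcal/mol in the gas phase and +1.1 kcal/mol in the conductor-like model of toluene and so changes by 0.1 kcal/mol.

For 533 counted pairs from 315 reactions of the class, by size, reaction energies shift by 1.1 kcal/mol in the median and differences change by 0.3 kcal/mol; eight in ten differences change by no more than 0.5 kcal/mol; a lower member can be named in the gas phase in 414 pairs: in the conductor-like model of toluene the same member is lower in 395, the other in none, and the call is too close in 19; the pairs counted for the class include this pair.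

If a further pair from the class is to be judged, the difference in the gas phase serves as the estimate in the conductor-like model of toluene, to within 0.5 kcal/mol eight times out of ten; of the 414 ranked pairs the ranking survives in 395; for a single reaction energy the median shift is 1.1 kcal/mol: at least twice a difference's 0.3 kcal/mol; what is measured is the change of medium, not the error of the continuum model.

Carried over unchanged, this pair's difference would be off by 0.1 kcal/mol, within the 0.5 kcal/mol allowed; the call is too close in the gas phase; in the conductor-like model of toluene the lower reaction energy belongs to the phenyl member.

How often such an estimate holds was counted on some computed cases of the class; for further cases it may hold less often.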